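The imine `[CH2:5]=[N:4]CC(=O)OC` has a methylene end at C5, and its nitrogen N4 carries a methylene group attached to the methyl ester group; the amine borane `[BH3-:7][NH3+:3]` has a formal negative charge on boron B7 and a formal positive charge on nitrogen N3, with three hydrogens on each of these atoms. With the reacting atoms labelled, the step is `[BH3-:7][NH3+:3].COC(=O)C[N:4]=[CH2:5]>>[BH2:7][NH2:3].COC(=O)C[NH:4][CH3:5]`.

As drawn, from left to right, this step is a transfer of two hydrogens from an amine borane to an imine.

Two new bonds appear on the product side: H7-C5 forms and H3-N4 forms. Two bonds are gone: B7-H7 breaks and H3-N3 breaks. C5-N4 drops to a single bond. The boron-containing product is the aminoborane `[BH2:7][NH2:3]`, drawn without formal charges, with two hydrogens on B7 and two on N3. The other product is the secondary amine `[CH3:5][NH:4]CC(=O)OC`, in which C5 is a methyl carbon and N4 bears one hydrogen.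

The class is one in which two molecules become two others; both reaction energies are differences between the separate, relaxed molecules of the two sides, product side less reactant side; everything here is at B3LYP-D3(BJ)/def2-SVP in the gas phase, the geometries and harmonic frequencies too. This step has an electronic reaction energy of -34.9 kcal/mol; with zero-point energy it stands at -33.3 kcal/mol: a correction of +1.6 kcal/mol. The correction is a change in zero-point energy, the energy that every vibration keeps even at absolute zero: the product side's less the reactant side's. For the 2,071 computed steps of whatever class in which two molecules become two others, the largest with 23 non-hydrogen atoms, the middle one of the corrections is +1.2 kcal/mol; four in five stay between -0.2 kcal/mol and +1.8 kcal/mol; where no class is known, add 1.2 kcal/mol to the electronic reaction energy and keep a margin of 1.4 kcal/mol. A step run backwards has the opposite correction, though, so that estimate holds only for steps like those counted. In this class by itself 127 steps are counted: a median correction of +1.7 kcal/mol, with four in five from +1.3 kcal/mol to +2.1 kcal/mol; the step told here stands inside that range. The reaction energy with zero-point energy of a further step of this class is estimated by its electronic reaction energy plus 1.7 kcal/mol, the margin being 0.4 kcal/mol, that range's farthest reach from its median; both margins are on the correction between the two kinds of energy, neither on the level's own error. For this step the coarser estimate is -33.7 kcal/mol, the computed value -33.3 kcal/mol: 0.4 kcal/mol away, inside the coarser rule's margin of 1.4 kcal/mol. By the class's median, -34.9 kcal/mol plus 1.7 kcal/mol, the estimate for this step is -33.2 kcal/mol: a gap of 0.1 kcal/mol to the computed -33.3 kcal/mol, inside the class's margin of 0.4 kcal/mol; of the two the class's rule lands nearer.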